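Two four-membered rings, each drawn with one oxygen and three carbons, open here: `C[C@H:4]1[CH:5]=[C:1]([N+](=O)[O-])[O:2]1` and `C[C@H:4]1[CH:5]=[C:1](C[Si](C)(C)C)[O:2]1`. In both, O2 links C1 to C4, C1 and C5 share the double bond, and C4 carries a methyl group. The two rings differ at C1 alone, which bears a nitro group in one member and a (trimethylsilyl)methyl group in the other. The group that varies sits directly on a reacting atom.

What has to change on opening? O2-C4 breaks, O2-C1 rises to a double bond, C5-C4 rises to a double bond, and C1-C5 drops to a single bond. The nitro member opens as `C[C@H:4]1[CH:5]=[C:1]([N+](=O)[O-])[O:2]1>>C/[CH:4]=[CH:5]/[C:1]([N+](=O)[O-])=[O:2]`, and the (trimethylsilyl)methyl member opens by the same bond changes.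

What should the group on C1 do to the barrier? The forecaster reasoned that C1 would change most and take on carbonyl-like character. The forecaster argued that a group supporting this shift should ease the opening. The nitro group would be conjugated with the ring double bond in the reactant, and the forecaster mistook this for a push-pull arrangement that would hold the ring together, though the donor O2 and the nitro group both sit on C1, not at opposite ends of the double bond. The forecaster judged a nitro group directly on a carbonyl carbon to be unfavourable. The (trimethylsilyl)methyl group should act as a mild donor toward the forming carbonyl. The forecaster concluded that the (trimethylsilyl)methyl member would have the lower barrier, and it guessed a size for the gap.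

Unless something else is named, an energy here is an electronic energy at ωB97M-V/def2-TZVP on geometries from B3LYP-D3(BJ)/def2-SVP in the gas phase, and a barrier is counted from the reactant at its lowest located minimum. Now the ordering of the two members: the blind forecast that the (trimethylsilyl)methyl member would have the lower barrier does not hold: the barrier in electronic energy above the reactant at its lowest located minimum at ωB97M-V/def2-TZVP//B3LYP-D3(BJ)/def2-SVP in the gas phase for the nitro member, 22.7 kcal/mol, is lower than that for the (trimethylsilyl)methyl member, 25.0 kcal/mol. As for the size of the gap, the blind forecast of 4.0 kcal/mol for the gap by which the (trimethylsilyl)methyl member would lie below the other, both barriers taken in electronic energy above the reactant at its lowest located minimum at ωB97M-V/def2-TZVP//B3LYP-D3(BJ)/def2-SVP in the gas phase, came out 6.3 kcal/mol too large.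

In the calculation, the barrier in electronic energy above the reactant at its lowest located minimum at ωB97M-V/def2-TZVP//B3LYP-D3(BJ)/def2-SVP in the gas phase of the nitro member lies 2.3 kcal/mol below that of the (trimethylsilyl)methyl member. One further comparison of the barriers: the barrier in electronic energy above the reactant at its lowest located minimum at B3LYP-D3(BJ)/def2-SVP in the gas phase for the nitro member, 19.9 kcal/mol, is lower than that for the (trimethylsilyl)methyl member, 22.3 kcal/mol.

Next come the transition states, beginning with the bond that breaks. Bond orders are Wiberg bond orders in the IAO basis and charges are IAO charges, at B3LYP-D3(BJ)/def2-SVP. How far has O2-C4 come at each saddle point? The calculation finds that O2-C4 stands at 50% of its change in bond order at the transition state of the nitro member, while O2-C4 stands at 45% of its change in bond order at the transition state of the (trimethylsilyl)methyl member. Along the path, the transition state is central in both members.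

Where does each step end? The reaction energy in electronic energy between the separate, relaxed molecules of the two sides at ωB97M-V/def2-TZVP//B3LYP-D3(BJ)/def2-SVP in the gas phase for the (trimethylsilyl)methyl member, -24.9 kcal/mol, is higher than that for the nitro member, -30.5 kcal/mol.

What sits on the two ends of the breaking bond? Take C4, the carbon with the methyl group. At this atom, the charge on C4 at the transition state of the nitro member, 0.14 e, is more positive than that at the transition state of the (trimethylsilyl)methyl member, 0.11 e. The other end, O2, stays on C1. There, the charge on O2 at the transition state of the nitro member, -0.42 e, is more positive than that at the transition state of the (trimethylsilyl)methyl member, -0.47 e.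

Does the charge on O2 at the transition state go along with the barrier here?

In this pair the lower barrier in electronic energy above the reactant at its lowest located minimum at ωB97M-V/def2-TZVP//B3LYP-D3(BJ)/def2-SVP in the gas phase goes with the less negative charge on O2 at the transition state.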